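`[Au+:6]<-1(<-[P:4](C)(C)c2ccccc2)<-[C:7](C)#[C:1]1c1c(c(NC(c2ccccc2)=[O:5])cc(-c2cccc(c2)OC)c1)[NH2:3]>>[Au:6]([C:1]1=[C:7]([NH2+:3]c2c1cc(cc2NC(c1ccccc1)=[O:5])-c1cccc(OC)c1)C)<-[P:4](c1ccccc1)(C)C`. I begin at the methoxy group on the outer benzene ring. That ring hangs on a central benzene ring. The central ring also carries an amide nitrogen, bonded to a benzoyl group with carbonyl oxygen O5. On the neighbouring ring carbon sits the amine N3, and one of its hydrogens is H3. The next ring carbon bonds to alkyne carbon C1. C1 is triply bonded to C7, which holds a methyl group. Both C1 and C7 hold Au6 side-on, and there I stop. In the starting complex Au6 holds dimethylphenylphosphine. The step is the closure of a five-membered ring by a neighbouring heteroatom on a gold-bound alkyne. By the drawing, C7-N3 forms, and Au6-C7 breaks. The neural network potential OrbMol v2 produced structures and energies. The complex bears a single positive charge overall, and no counterion was included.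

The forecaster saw the drawing, the kind of step, the method and a note on the starting form, and no number. The forecaster took the phosphine for a fairly strong donor, remote from the ring closure, that stabilised the vinyl gold product and left the cation electrophilic enough to activate the alkyne. It reasoned that the methyl on C7 let that carbon hold positive charge, ready for attack as gold slipped toward C1. It judged N3 a fair nucleophile, its lone pair partly delocalised into the ring. The forecaster reasoned that the closure was endo and that the rigid linear alkyne had to bend before N3 reached C7; it expected that strain, the lost aniline conjugation and the slippage of gold to add up to a real but modest barrier. An ammonium product offset part of the gain from turning a pi bond into a sigma bond, yet the strong bond from gold to C1 and a hydrogen bond from H3 to O5 helped, and it settled on a middling exothermicity. It pictured a saddle somewhat early on the forming bond, with gold already slipped substantially.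

Now I open the calculation. OrbMol v2 was fitted to ωB97M-V/def2-TZVPD; a small network trained at this level on like steps corrected its electronic energies. The electronic energies hold no zero-point energy. Barriers are counted from the starting form, as gas-phase electronic energy, unless said otherwise. I find a saddle point 9.7 kcal/mol above the start in electronic energy. The barrier is that of a single starting conformer. For the barrier in electronic energy the guess stood at 12.0 kcal/mol, 2.3 kcal/mol too high. I also get a barrier that comes to 9.6 kcal/mol in free energy (298 K, one atmosphere, low modes treated after Grimme). Thermal terms were taken from the potential without the correction. I turn to the end. Counted from the start, the final form is 18.8 kcal/mol lower in electronic energy. For the end minus the start in electronic energy the guess was -9.0 kcal/mol, 9.8 kcal/mol too high. In free energy at 298 K the end lies at -14.6 kcal/mol against the start. That leaves 28.5 kcal/mol in electronic energy for the reverse step.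

Now the geometry. At the start the contact H3···O5 is 1.9 Å, at the saddle point 1.9 Å, at the end 1.7 Å. C1-C7 measures 1.25 Å at the saddle, against 1.23 Å at the start and 1.34 Å at the end. At the start the angle Au6-C1-C7 is 75°, at the saddle point 102°, at the end 127°. Au6-C1 is 2.27 Å at the start, 2.12 Å at the transition state and 2.06 Å at the end. C7-N3 passes from 2.41 Å in the transition structure to 1.50 Å at the end. The forecast of 2.00 Å for C7-N3 in the transition state proved 0.41 Å too short. Au6-C7 is 2.68 Å at the saddle point, against 2.29 Å at the start and 3.06 Å at the end. For Au6-C7 at the saddle point the guess came to 2.70 Å, 0.02 Å too long.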